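In `N#CC[C:5]#[C:3][CH2:8][O:1][S:6]c1ccccc1>>N#CC[C:5](=[C:3]=[CH2:8])[S@:6](c1ccccc1)=[O:1]` a phenyl ring sits on S6, the methylene carbon C8 sits on O1, and a methylene carrying a cyano group sits on the alkyne carbon C5. As drawn, from left to right, this step is a [2,3]-sigmatropic rearrangement of a propargylic sulfenate to an allenyl sulfoxide.

The left side is an open chain in which S6 and O1 are joined by a single bond, O1 holds a second single bond to C8, and C8 is tied by a single bond to C3, the alkyne carbon at the other end of the triple bond from C5. The right side is an allene with a sulfoxide on one end: C5, C3 and C8 stand in a row joined by two double bonds, and C8 is a bare methylene end. C5 bears the sulfur and the cyano-carrying methylene. The new bond is C5-S6, and C5 lies two bonds along the chain from C8. The C8-O1 bond is gone, and O1 stays on S6. O1-S6 is drawn double on the right. C5-C3 is drawn triple on the left and double on the right, and C3-C8 is drawn single on the left and double on the right. S6 holds three groups on the right and is drawn with a defined configuration.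

A reaction energy is the difference between the reactant and the product, each at its lowest located minimum; the comparison is of electronic energies in the gas phase; both levels are run on one set of geometries, from B3LYP-D3(BJ)/def2-SVP. This step's reaction energy is -2.6 kcal/mol at M06-2X/def2-TZVP and -5.7 kcal/mol at ωB97M-V/def2-TZVP; the shift is -3.1 kcal/mol. Within the class, over 138 counted steps, the shift has a median of -2.6 kcal/mol, eight of ten from -3.4 kcal/mol to -1.9 kcal/mol; this step, not one of those counted, lies inside that span. As to a further step of the class, the reaction energy at ωB97M-V/def2-TZVP is estimated as the one at M06-2X/def2-TZVP less 2.6 kcal/mol; 0.8 kcal/mol is the margin (how far that span reaches from its median); it is the shift's spread that the margin measures: how near either level comes to the true value is another matter. For this step the rule yields -2.6 kcal/mol less 2.6 kcal/mol, that is -5.2 kcal/mol; the value computed at ωB97M-V/def2-TZVP is -5.7 kcal/mol; the two values lie 0.5 kcal/mol apart, inside the margin; without the median shift the two values lie 3.1 kcal/mol apart.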